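In `C[C@:5]1(c2ccccc2Cl)[CH2:1][C:8](=O)[O:3]1>>C[C:5](c1ccccc1Cl)=[CH2:1].O=[C:8]=[O:3]`, what becomes of the bonds C1-C8, C5-O3, C1-C5 and O3-C8, and what barrier does the step carry? The step drawn here, read from left to right, is a loss of carbon dioxide from a beta-lactone ([2+2] cycloreversion to an alkene). The two bonds that break are C1-C8 and C5-O3. Every bond that is made is a second bond between atoms already joined: C1-C5 rises to a double bond, and O3-C8 rises to a double bond. The reactant is a lactone with a four-membered ring: C5 is bonded to C1 and to O3, and C8 is bonded to C1 and to O3. C5 is the fully substituted ring carbon. Beyond C1 and O3 it bears a methyl group and an aryl ring, a benzene ring with a chlorine on the carbon next to the one joined to C5. These four different groups make C5 a stereocentre, and the drawn structure fixes its configuration. C1 is a ring methylene, with two hydrogens beside its bonds to C5 and C8. C8 is the carbonyl carbon of the lactone: it carries an exocyclic oxygen by a double bond and is joined to O3 by a single bond. O3 is the ring oxygen, bonded to C5 and C8 alone. The step gives two molecules. One is the alkene `[CH2:1]=[C:5](C)c1ccccc1Cl`, whose new double bond joins C5, now bearing the methyl group and the aryl ring and no longer a stereocentre, to C1, now a terminal methylene. The other is carbon dioxide, `O=[C:8]=[O:3]`, in which C8 holds O3 and the exocyclic oxygen by double bonds. Geometries from B3LYP-D3(BJ)/def2-SVP; on them electronic energies in the gas phase, barriers from the reactant at its lowest located minimum. The barrier of this step: 36.2 kcal/mol at B3LYP/def2-SVP; 35.5 kcal/mol at B3LYP-D3(BJ)/def2-SVP; the move, -0.7 kcal/mol. That move has a median of -0.8 kcal/mol in its class (166 steps computed alike) and runs from -1.3 kcal/mol to -0.5 kcal/mol in eight of ten: this step lies inside that span. For a next step of this class computed alike: add the class's median to the barrier at B3LYP/def2-SVP and allow for 0.5 kcal/mol: so near the sum came to the barrier at B3LYP-D3(BJ)/def2-SVP in eight of ten or more of these steps. Held against this step: the sum, 35.4 kcal/mol, lies 0.1 kcal/mol from the barrier at B3LYP-D3(BJ)/def2-SVP, 35.5 kcal/mol: inside the allowance.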